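Which groups sit on the reacting atoms? In the diene `Cl[C:5]1=[CH:7][CH:3]=[CH:9]C1`, a five-membered ring, C5 carries chlorine, while C7, C3 and C9 carry hydrogen. In the alkene partner `[CH2:8]=[C:4](F)C=O`, C4 bears fluorine and the aldehyde group, and C8 is a plain methylene end.

Which bonds must change? C5-C4 forms and C9-C8 forms. C7-C3 rises to a double bond, and each of C5-C7, C3-C9 and C4-C8 drops to a single bond. The reacting atoms make a ring of six atoms at the saddle point, which is endo and has the aldehyde carbonyl s-cis to the reacting C4-C8 double bond, and the product is the bicycle `O=C[C@@]1(F)C[C@H]2C=C[C@]1(Cl)C2`.

How high should the climb be? The forecaster reasoned that the aldehyde group would make the alkene reactive and that the ring would keep the diene ready to react. It expected two things to add to the cost. The joining of two substituted carbons should be paid for already at the saddle point. Chlorine and fluorine were also expected to blunt the partners' pull toward each other.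

How much energy should be released? The forecaster thought that trading two pi bonds for two sigma bonds would carry the reaction well down. It expected fluorine to gain from sitting on a tetrahedral carbon, but it thought the adjacent substituted centres would take some of that back.

An energy needs its convention: the level is ωB97M-V/def2-TZVP//B3LYP-D3(BJ)/def2-SVP in the gas phase and the energies are given in electronic energy, unless something else is named; a barrier is counted from the separated molecules. For the saddle point the calculation finds a barrier of 13.2 kcal/mol in electronic energy above the separated molecules at ωB97M-V/def2-TZVP//B3LYP-D3(BJ)/def2-SVP in the gas phase. The blind forecast of 19.0 kcal/mol for the barrier in electronic energy above the separated molecules at ωB97M-V/def2-TZVP//B3LYP-D3(BJ)/def2-SVP in the gas phase was 5.8 kcal/mol too high.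

The product side comes next, with a -31.8 kcal/mol reaction energy in electronic energy between the separate, relaxed molecules of the two sides at ωB97M-V/def2-TZVP//B3LYP-D3(BJ)/def2-SVP in the gas phase. On this quantity, the blind forecast of -24.0 kcal/mol for the reaction energy in electronic energy between the separate, relaxed molecules of the two sides at ωB97M-V/def2-TZVP//B3LYP-D3(BJ)/def2-SVP in the gas phase was 7.8 kcal/mol too high.

What do other levels make of the same geometries? Side by side, with the saddle point and the minima on both sides kept as optimised at B3LYP-D3(BJ)/def2-SVP, the barrier in electronic energy above the separated molecules in the gas phase comes to 5.7 kcal/mol at B3LYP-D3(BJ)/def2-SVP, 9.9 kcal/mol at B3LYP-D3(BJ)/def2-TZVP, 9.7 kcal/mol at M06-2X/6-311+G(d,p), 14.6 kcal/mol at ωB97X-D/def2-TZVP and 13.2 kcal/mol at ωB97M-V/def2-TZVP. Against the geometry's own level, in electronic energy in the gas phase, the change from B3LYP-D3(BJ)/def2-SVP to B3LYP-D3(BJ)/def2-TZVP//B3LYP-D3(BJ)/def2-SVP raises the barrier, counted from the separated molecules, by 4.2 kcal/mol. Likewise, in electronic energy in the gas phase, the change from B3LYP-D3(BJ)/def2-SVP to M06-2X/6-311+G(d,p)//B3LYP-D3(BJ)/def2-SVP raises the barrier, counted from the separated molecules, by 4.1 kcal/mol. Finally, in electronic energy in the gas phase, the change from B3LYP-D3(BJ)/def2-SVP to ωB97X-D/def2-TZVP//B3LYP-D3(BJ)/def2-SVP raises the barrier, counted from the separated molecules, by 8.9 kcal/mol.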